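Here is the first reaction: `N[NH:11][CH:5]=[CH2:3].O[N:6]=[CH2:1]>>N/[N:11]=[CH:5]\[CH2:3][N:6](O)[CH3:1]`. Six atoms take part in the bond changes, and you want to know each of them by name before anything moves. C3 is the terminal methylene carbon of a carbon-carbon double bond, and C5 is the other carbon of that double bond, bearing one hydrogen. N11 is the nitrogen on C5; it bears H11 and an amino group, which gives you a chain of two nitrogens hanging from the double bond. H11 is the hydrogen on N11 whose path the labels trace. Behind the plus sign stands a partner with a double bond of its own: C1 is a methylene carbon, N6 is the nitrogen double-bonded to it, and N6 carries a hydroxyl group.

Now the second reaction: `C[C:9](C)=[CH:4]N.N[CH:8]=[O:2]>>C[C:9]1(C)[O:2][C@H:8](N)[C@@H:4]1N`. Four atoms carry labels here. C9 is an alkene carbon bearing two methyl groups. C4 stands across the double bond from C9, and it bears one hydrogen and an amino group. In the partner, C8 is a carbonyl carbon bearing one hydrogen and an amino group, and O2 is the carbonyl oxygen.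

What changes in the first reaction? Read across the arrow and you find two new bonds in the product. C3-N6 forms, joining the methylene end of the double bond to the nitrogen of the partner. C1-H11 forms and N11-H11 breaks: H11 leaves N11 and ends on C1, which is now a methyl group. Three further bonds change their order as drawn. C5-N11 rises to a double bond, C3-C5 drops to a single bond, and C1-N6 drops to a single bond. What you have at the end is an open chain. The two nitrogens stand at one end, with a carbon-nitrogen double bond that was absent at the start. Then comes C3 as a methylene group, and then N6, bearing its hydroxyl group and the new methyl group. At the transition state the atoms C1, H11, N11, C5, C3 and N6 make up a ring of six atoms.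

The second reaction reads differently. C4-C8 forms and C9-O2 forms, and no bond breaks. C9-C4 drops to a single bond, and C8-O2 drops to a single bond. The product holds a ring of four atoms, three carbons and one oxygen, running C9, O2, C8, C4 and back to C9. C9 keeps its two methyl groups, C8 and C4 each keep an amino group and a hydrogen, and the drawing marks C8 and C4 as stereocentres. At the transition state of the second reaction the reacting atoms make up a ring of four atoms.

Where do the two drawings meet? Each reaction starts from a carbon-carbon double bond with a nitrogen on one of its carbons. Each partner has a double bond from carbon to a heteroatom, and in each product both of those double bonds are drawn single. The drawings part in many places. The first reaction ends as a chain and the second holds a ring. The first carries a hydroxyl group and a chain of two nitrogens, the second two methyl groups and a carbonyl group at the start. The new bonds of the first reaction end at nitrogen and hydrogen, those of the second join carbon to carbon and carbon to oxygen. In the first reaction the hydrogens sit on carbon, on nitrogen and on the hydroxyl oxygen; in the second they sit on carbon and on nitrogen.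

Reading the changing bonds of both drawings side by side, you find that one or more of the bonds that form or break in the first reaction end at a hydrogen atom, in the second reaction none does; both start from two molecules and end as one; the two are paired because their electronic barriers lie within 5.0 kcal/mol, their heavy atoms within three, they share no molecule and are not of one class. Each barrier is counted from the separated molecules; all stand at ωB97M-V/def2-TZVP on geometries from B3LYP-D3(BJ)/def2-SVP in the gas phase. Temperature 298.15 K; zero-point and thermal terms from a frequency calculation at B3LYP-D3(BJ)/def2-SVP. For the first reaction, in kcal/mol: 49.4 in electronic energy, 48.0 with zero-point energy, 47.1 as an enthalpy, 60.2 as a free energy (harmonic, 1 atm), 58.3 as a free energy (low modes after Grimme, 1 M). For the second reaction, in kcal/mol: 54.4 in electronic energy, 55.2 with zero-point energy, 54.2 as an enthalpy, 68.2 as a free energy (harmonic, 1 atm), 66.3 as a free energy (low modes after Grimme, 1 M). Moving the standard state from 1 atm to 1 M lowers both free-energy barriers by 1.9 kcal/mol at 298.15 K (RT ln 24.46): in each reaction two molecules become one saddle point. Apart from the standard state, the last step moves the first reaction's barrier by 0.0 and the second's by 0.0 kcal/mol: the low modes' treatment after Grimme.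

In electronic energy the second reaction's barrier is the higher by 5.0 kcal/mol, in free energy (low modes after Grimme, 1 M) by 8.0 kcal/mol: the gap has grown by 3.0 kcal/mol. Zero-point energy gives -2.2, the step to enthalpy +0.1, the step to free energy -0.9 and the last step 0.0 kcal/mol to the first reaction's barrier less the second's; a plus raises the first reaction's barrier against the second's. No other step moves the gap as far as zero-point energy does; in 57 of every 100 pairs of this kind (a hydrogen at the changing bonds in one reaction alone; both from two molecules to one) chosen as this one is, computed alike, in which one step leads at all, the same step leads. Zero-point energy shifts the first reaction's barrier by -1.4 and the second reaction's by +0.8 kcal/mol; the lower of the two steps is the first reaction's.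

N11-H11, the bond that breaks, sits in the reactant with two nitrogens in a chain, on the nitrogen attached to C5. Before anything changes the first reaction has nine bonds to hydrogen as drawn, the second twelve. The first reaction has nine modes above 2,500 cm-1 in the two separate molecules and eight at the saddle point; the second has twelve and twelve; in both the first count equals the number of bonds to hydrogen atoms; in the first reaction one bond to hydrogen breaks, N11-H11, and one such mode is missing at the saddle point; in the second reaction none breaks and none is missing. The modes above 2,500 cm-1 move the first reaction's barrier by -5.1 and the second's by -0.2 kcal/mol: the first reaction's part is the lower; all other modes together move the first's by +3.7 and the second's by +1.0 kcal/mol. As in 67 of 100 pairs of this kind, the reaction with a hydrogen among the atoms whose bonds form or break has the lower zero-point step; this share is counted over all pairs of the kind, and asks only which zero-point step is the lower. The modes above 2,500 cm-1 are the stretches of the bonds to hydrogen; in the first reaction the hydrogen whose bond breaks has no such stretch at the saddle point, and that stretch's zero-point energy comes off the barrier; the modes above 2,500 cm-1 put 4.9 kcal/mol between the two zero-point steps, and all other modes together close 2.7 kcal/mol of that gap again.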